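`Clc1ccc([CH:2]=[N+:7]=[N-:3])cc1.C[C:6]#[C:1]CO`

I start with what sits on the reacting atoms. C2 carries one hydrogen and a phenyl ring with a chlorine para to it. C2 is bonded to N7, and N7 to the terminal N3. On the alkyne, C1 bears a hydroxymethyl group and C6 bears a methyl group. I write the step down: `Clc1ccc([CH:2]=[N+:7]=[N-:3])cc1.C[C:6]#[C:1]CO>>C[C:6]1=[C:1](CO)[C@H:2](c2ccc(Cl)cc2)[N:7]=[N:3]1`. The step drawn here, read from left to right, is a 1,3-dipolar cycloaddition of a diazo compound to an alkyne. Two bonds form, C2-C1 and N3-C6. C2-N7 drops to a single bond. C1-C6 is triple on the left and double on the right. The product holds a five-membered ring.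

How high should the climb be? I take the forecaster's line first. To the forecaster, neither alkyne carbon was strongly polarized. It reasoned that methyl and hydroxymethyl were both weak donors. The forecaster concluded that the alkyne was unactivated. It thought that conjugation with the aryl ring would temper the diazo compound. The two groups on the alkyne should add to the barrier, compared with a terminal alkyne. For the energy of the whole step, a carbon-carbon pi bond and the delocalized bonding of the dipole would be traded for two new single bonds. The lost conjugation at the aryl ring should cost something. The forecaster concluded that the new bonds would outweigh that cost.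

Now I need energies. For all that comes, unless the sentence names something else, read every energy as electronic energy at ωB97M-V/def2-TZVP on geometries from B3LYP-D3(BJ)/def2-SVP in the gas phase and every barrier as measured from the separated molecules. The saddle point carries a 14.9 kcal/mol barrier above the separated molecules, in electronic energy at ωB97M-V/def2-TZVP//B3LYP-D3(BJ)/def2-SVP in the gas phase. The blind forecast of 18.0 kcal/mol for the barrier in electronic energy above the separated molecules at ωB97M-V/def2-TZVP//B3LYP-D3(BJ)/def2-SVP in the gas phase proved 3.1 kcal/mol too high.

I change the zero next. The minimum at the reactant end of the path is the complex of the two partners. From that minimum I write down a 20.8 kcal/mol barrier above the complex of the two partners, in electronic energy at ωB97M-V/def2-TZVP//B3LYP-D3(BJ)/def2-SVP in the gas phase. I want the gap between the two zeros as well. Counted from the complex of the two partners the barrier in electronic energy at B3LYP-D3(BJ)/def2-SVP in the gas phase is 9.6 kcal/mol higher than counted from the separated molecules. The depth of the complex is no sharp number here: in a double-zeta basis close partners borrow each other's basis functions, and that lowers both the complex and the transition state by a few kcal/mol against the separated molecules.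

Now I keep the geometries and change the level. On the geometries optimised at B3LYP-D3(BJ)/def2-SVP, the saddle point's and those of the minima on both sides, the barrier in electronic energy above the separated molecules in the gas phase comes to 10.1 kcal/mol at B3LYP-D3(BJ)/def2-SVP, 17.8 kcal/mol at B3LYP/6-31G(d), 12.4 kcal/mol at M06-2X/6-31G(d), 17.7 kcal/mol at ωB97X-D/def2-TZVP and 14.9 kcal/mol at ωB97M-V/def2-TZVP. I take the shifts one at a time. Going from B3LYP-D3(BJ)/def2-SVP to B3LYP/6-31G(d)//B3LYP-D3(BJ)/def2-SVP, in electronic energy in the gas phase, raises the barrier, counted from the separated molecules, by 7.7 kcal/mol. Next, going from B3LYP-D3(BJ)/def2-SVP to M06-2X/6-31G(d)//B3LYP-D3(BJ)/def2-SVP, in electronic energy in the gas phase, raises the barrier, counted from the separated molecules, by 2.3 kcal/mol. Third, going from B3LYP-D3(BJ)/def2-SVP to ωB97X-D/def2-TZVP//B3LYP-D3(BJ)/def2-SVP, in electronic energy in the gas phase, raises the barrier, counted from the separated molecules, by 7.6 kcal/mol.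

Where does the step lead? The geometry's own level gives a reaction energy of -41.6 kcal/mol between the minima at the two ends of the path, in electronic energy at B3LYP-D3(BJ)/def2-SVP in the gas phase. The path ends at a reaction energy of -48.3 kcal/mol between the minima at the two ends of the path, in electronic energy at ωB97M-V/def2-TZVP//B3LYP-D3(BJ)/def2-SVP in the gas phase. The free molecules give a reaction energy of -54.3 kcal/mol between the separate, relaxed molecules of the two sides, in electronic energy at ωB97M-V/def2-TZVP//B3LYP-D3(BJ)/def2-SVP in the gas phase. The blind forecast of -40.0 kcal/mol for the reaction energy in electronic energy between the separate, relaxed molecules of the two sides at ωB97M-V/def2-TZVP//B3LYP-D3(BJ)/def2-SVP in the gas phase proved 14.3 kcal/mol too high.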